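`Clc1cccc([C:2]2=[CH:3][C@@H:4]([SiH3:1])[CH:7]=[CH:6]2)c1`

Which bonds change in this silyl-substituted cyclopentadiene, and what barrier does the step have?

Look at what the reactant carries. The silyl group, with its silicon Si1, sits on C4, and C4 also bears one hydrogen. The ring neighbours of C4 are C3 and C7, each with one hydrogen of its own. C3 is bonded to C2, and C2 carries a chlorophenyl group, with the chlorine meta to the bond that joins that group to C2. C6, the remaining ring carbon, bears one hydrogen. The reaction as drawn is `Clc1cccc([C:2]2=[CH:3][C@@H:4]([SiH3:1])[CH:7]=[CH:6]2)c1>>Clc1cccc([C:2]2=[CH:6][C@H:7]([SiH3:1])[CH:4]=[CH:3]2)c1`.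

As drawn, from left to right, this step is a [1,5]-sigmatropic shift of a silyl group around a cyclopentadiene ring.

Now walk round the five-membered ring of the reactant: it runs C2, C3, C4, C7, C6 and back to C2. Two double bonds stand in it, C2-C3 and C7-C6, and the single bond C6-C2 joins them. C4 is the saturated ring carbon, bonded to Si1, to its hydrogen, to C3 and to C7.

In this step Si1-C4 breaks and Si1-C7 forms. The silyl group ends up on the ring neighbour of its old carbon, and C4 and C7 stay bonded to each other. The ring's double bonds change places as well: C4-C3 rises to a double bond and C6-C2 rises to a double bond, while C7-C6 drops to a single bond and C2-C3 drops to a single bond.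

The product, `[SiH3:1][C@@H:7]1[CH:4]=[CH:3][C:2](c2cccc(Cl)c2)=[CH:6]1`, has C7 as its saturated ring carbon, bearing the silyl group and one hydrogen. C4 now bears one hydrogen alone, and the chlorophenyl group remains on C2.

Both barriers are electronic energies in the gas phase, counted from the reactant at its lowest located minimum, on geometries from B3LYP-D3(BJ)/def2-SVP.

This step's barrier is 14.3 kcal/mol at B3LYP-D3(BJ)/def2-SVP and 14.2 kcal/mol at B3LYP-D3(BJ)/def2-TZVP: it moves by -0.1 kcal/mol.

For that change the class's median is -0.1 kcal/mol over 212 steps computed alike; eight of ten lie between -0.5 kcal/mol and +0.3 kcal/mol; this step lies inside that span.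

A small median move, -0.1 kcal/mol: on a next step of this class computed alike allow for 0.4 kcal/mol around the barrier at B3LYP-D3(BJ)/def2-SVP with the median added: so near the sum came to the barrier at B3LYP-D3(BJ)/def2-TZVP in eight of ten or more of these steps.

Held against this step: the sum, 14.2 kcal/mol, lies 0.0 kcal/mol from the barrier at B3LYP-D3(BJ)/def2-TZVP, 14.2 kcal/mol: inside the allowance.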